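The question: for the reaction `C1OC[CH:7]1[CH2:8][CH2:1][OH:5]>>C1OC[C:7]1=[CH2:8].[H][H].[O:5]=[CH2:1]`, where does the transition state lie, do the bonds change together or one after the other, and how high is the barrier?

The bonds change in a ring of six atoms: H7, C7, C8, C1, O5 and H5. Going round it, H7 sits on C7, C7 is joined to C8, C8 to C1, C1 to O5, O5 carries H5, and the ring closes at H5-H7, the one bond that forms.

The reactant is `C1OC[CH:7]1[CH2:8][CH2:1][OH:5]`. It carries a four-membered ring of three carbons and one oxygen. One ring carbon, C7, bears H7 and a chain of two carbons, C8 and C1, and the chain ends in the hydroxyl oxygen O5 with its hydrogen H5.

Reading the two sides of the reaction against each other gives the changes. C7-H7 breaks and O5-H5 breaks, and H5-H7 forms, which makes the hydrogen molecule `[H][H]`. C1-C8 breaks, which cuts the chain in two. C8-C7 rises to a double bond, which gives `C=C1COC1`, where the four-membered ring appears as drawn in the reactant. O5-C1 rises to a double bond, which gives `C=O`. One molecule thus becomes three, with one bond formed, three broken and two raised to double bonds, all in a single step as drawn.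

Three questions stay open. Where on the path does the transition state lie? Do the four bonds that form or break change together or one after the other? How high is the barrier?

Energies are given in electronic energy at B3LYP-D3(BJ)/def2-SVP in the gas phase, unless something else is named, and a barrier is counted from the minimum at the reactant end of the path. Throughout, by bond order is meant the Wiberg bond order in the IAO basis.

Four distances are the ones to watch: the gap H5-H7 between the two hydrogens, the bonds C7-H7 and O5-H5 that hold them, and the chain bond C1-C8. For these four, at 3% of the stretch of the path in which the bonds change the electronic energy at B3LYP-D3(BJ)/def2-SVP in the gas phase is 35.0 kcal/mol above the minimum at the reactant end of the path, with H5-H7 at 1.47 Å (bond order 0.03), C7-H7 at 1.11 Å (0.90), C1-C8 at 1.92 Å (0.91), O5-H5 at 0.96 Å (0.83).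

The next thing to watch is the gap H5-H7 against the two bonds that hold the hydrogens, and the chain bond beside them, up at the saddle point. Where does that saddle point lie? The transition state lies at 55% of the stretch of the path in which the bonds change, and judged by how far the bond changes have come, the transition state is late.

Turning to the saddle point itself, at 55% of the stretch of the path in which the bonds change the electronic energy at B3LYP-D3(BJ)/def2-SVP in the gas phase is 85.0 kcal/mol above the minimum at the reactant end of the path, with H5-H7 at 0.88 Å (bond order 0.59), C7-H7 at 1.62 Å (0.26), C1-C8 at 2.21 Å (0.37), O5-H5 at 1.41 Å (0.28). The point at 55% of that stretch is not the path's end: its energy stands 34.9 kcal/mol above the minimum at the product end of the path. The calculation gives a reaction energy of 50.1 kcal/mol in electronic energy between the minima at the two ends of the path at B3LYP-D3(BJ)/def2-SVP in the gas phase.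

Do the bonds change together or one after the other? The path runs in one stage. For the two bonds that hold the hydrogens, C7-H7 reaches half of its change at 45% of the stretch of the path in which the bonds change, and O5-H5 reaches half of its change at 47% of that stretch. For the chain bond, C1-C8 reaches half of its change at 47% of that stretch. For the new bond, H5-H7 reaches half of its change at 50% of that stretch. C1-C8 and H5-H7 are about equally far along at the transition state. At the transition state, O5-H5 and C1-C8 are about equally far along.

What remains is the barrier. The climb comes out as a barrier of 85.0 kcal/mol in electronic energy above the minimum at the reactant end of the path at B3LYP-D3(BJ)/def2-SVP in the gas phase. Beside it stands a barrier of 94.2 kcal/mol in electronic energy above the minimum at the reactant end of the path at ωB97M-V/def2-TZVP//B3LYP-D3(BJ)/def2-SVP in the gas phase.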